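`C=[C:4](C)[CH2:3][CH:6](O)[CH:5]=O`

An aldehyde group sits on C5, a hydroxyl group on the neighbouring C6, and a methyl group and a methylene group on C4, in the reaction `C=[C:4](C)[CH2:3][CH:6](O)[CH:5]=O>>O[CH:6]=[CH2:3].C=[C:4](C)[CH:5]=O`. A carbon-carbon bond forms, two carbon-carbon bonds break and a carbon-carbon single bond becomes a double bond: this pattern the step shares with the other members of its class, steps that start from one molecule, all from two public data sets, all recomputed at one level. Membership goes by the changing bonds and by which of them share an atom, not by what else the molecule bears; the largest member has 10 non-hydrogen atoms.

How do these atoms hang together in the reactant? It is one open-chain molecule, with C5 and C6 joined directly. C6 also bears one hydrogen. C3, a methylene carbon, links C6 to C4. C4 is an alkene carbon, double-bonded to its methylene group.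

Which bonds change? C4-C5 forms, a new bond between the alkene carbon and the aldehyde carbon. C6-C5 breaks, and C3-C4 breaks. C6-C3 rises to a double bond. At the saddle point the reacting atoms C3, C4, C5 and C6 form a ring of four atoms.

What are the two products? One is an enol: C6 now bears the hydroxyl group, one hydrogen and a double bond to C3, which has become a terminal methylene group. The other is an unsaturated aldehyde, in which C4 now bears the aldehyde group directly.

The two barriers told here count from the minimum at the reactant end of the path; in this class one molecule passes through the saddle point; all at B3LYP-D3(BJ)/def2-SVP in the gas phase, the geometries and harmonic frequencies too. Vibrations keep half a quantum each even at absolute zero: the zero-point energy; its change on the way to the saddle point goes into the barrier. With zero-point energy the barrier of this step reads 77.3 kcal/mol, in electronic energy 79.8 kcal/mol: they differ by the correction, -2.5 kcal/mol. Among 406 steps of this class the correction runs from -3.8 kcal/mol to -2.0 kcal/mol in four cases of five, with -2.8 kcal/mol as its median; the step told here lies inside that range. A margin of 1.0 kcal/mol around the electronic barrier less 2.8 kcal/mol took in at least four in five of these steps: keep it for a further step. The rule's answer for this step is 77.0 kcal/mol, the calculated barrier 77.3 kcal/mol; they part by 0.3 kcal/mol: inside the margin.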